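`N#Cc1ccc([N:7]2[CH2:8][CH2:5][N:4]([C:2](CCS(=O)(=O)c3cccc4ncsc34)=[O:1])[CH2:6][C@@H:9]2[CH3:3])nc1`

On both sides of this step C9 keeps its configuration and methyl C3, N7 keeps its cyanopyridine ring, and N4 keeps its acyl chain, which carries the sulfonyl group and the benzothiazole at its far end. The molecule is `N#Cc1ccc([N:7]2[CH2:8][CH2:5][N:4]([C:2](CCS(=O)(=O)c3cccc4ncsc34)=[O:1])[CH2:6][C@@H:9]2[CH3:3])nc1`. The atoms that move are C9-C6-N4-C5-C8-N7, and they close on themselves through the bond N7-C9. No bond forms or breaks: this is a piperazine ring leaving its chair. C9 stands next to N7, and C2 is the carbonyl carbon on N4. Coordinates and energies were computed with OrbMol v2 (a neural network potential). C3 on C9 is axial in the starting chair. The path starts from this chair, which need not be the lower one. From the chair the ring passes to a twist-boat.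

The forecaster saw both ring nitrogens as flattened, N4 by the carbonyl at C2 and N7 by the electron-poor cyanopyridine ring, each keeping its substituents near the local ring plane. It took the axial place of C3 as the relaxed one, since an equatorial methyl on C9 would clash with the pyridine ring on N7, and it judged the start a deep, well-defined minimum. Leaving the chair, it reasoned, meant eclipsing bonds along C5-C8 and C9-C6 in a half-chair-like passage. Flattened nitrogens would spare some torsional cost around N4 and N7 yet stiffen the ring, as conjugation had to survive the puckering, and it let these effects roughly cancel, leaving a barrier like that of a simple carbon ring of the same size, perhaps a little higher as the methyl passed the aryl plane or the amide. The twist-boat it placed clearly above the chair: staggering was lost, while C3 in a pseudo-axial site still avoided the aryl group, and eased contacts with ring hydrogens offset a slight loss of nitrogen conjugation. The long sulfonyl side chain and the benzothiazole it held to be remote, with gas-phase folding able to shift the values only a little.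

Counting starts at the first minimum, with gas-phase electronic energy, where nothing else is named. The path passes over a saddle point 6.5 kcal/mol above the start in electronic energy, and the thermal correction leaves a barrier of 6.5 kcal/mol in free energy at 298 K, Grimme's treatment of low modes. A single initial conformer stands behind the barrier. On the barrier in electronic energy the forecaster gave 10.5 kcal/mol, which is 4.0 kcal/mol too high. The same saddle point costs 5.5 kcal/mol in electronic energy for the reverse step. The step ends 1.0 kcal/mol above its start in electronic energy. In free energy at 298 K the end lies at 0.5 kcal/mol against the start. The guess for the end minus the start in electronic energy, 5.0 kcal/mol, was 4.0 kcal/mol too high. At the top the sum of the three bond angles at N4 comes to 360°; it is about 355° in the chair and about 360° in the twist-boat. The departure from flat about N4-C2 is about 10° at the top. The inverted chair lies beyond this step and was not computed. The ring's puckering amplitude goes from 0.54 Å in the chair to 0.54 Å at the top and to 0.71 Å in the twist-boat. The potential imitates ωB97M-V in def2-TZVPD.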